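`C[CH:2]1[C:5](N)=[C:7](N)[NH:8][CH2:4]1`

Five atoms carry the whole change: C2, C5, C7, N8 and C4, and at the saddle point these reacting atoms form a ring of five. The step is `C[CH:2]1[C:5](N)=[C:7](N)[NH:8][CH2:4]1>>C[CH-:2]/[C:5](N)=[C:7](/N)[NH+:8]=[CH2:4]`.

What do the drawn structures say of it? In the reactant `C[CH:2]1[C:5](N)=[C:7](N)[NH:8][CH2:4]1`, C2 bears a methyl group and is joined to C5 and to C4. C5 and C7 each bear an amino group and share a double bond. N8 links C7 to the methylene carbon C4. In the product `C[CH-:2]/[C:5](N)=[C:7](/N)[NH+:8]=[CH2:4]`, the link between C2 and C4 is gone, and an open chain is left.

Which bond is given up? C2-C4 breaks. It is the only bond that is cut as drawn, and no new bond is made in its place.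

Where do the formal charges go? C2 is drawn with a negative charge and N8 with a positive one. C4-N8 rises to a double bond, so C4 ends as a methylene end on a positively charged nitrogen.

On which geometries do the energies stand, and from where are they counted? The saddle point and the minima on both sides were optimised once, and every further level is a single point on those structures. For what comes next, the level is B3LYP-D3(BJ)/def2-SVP in the gas phase and the energies are given in electronic energy, unless something else is named; a barrier is counted from the minimum at the reactant end of the path.

How high is the barrier, and how does the number stand from one level to the other? According to the calculation, with the saddle point and the minima on both sides kept as optimised at B3LYP-D3(BJ)/def2-SVP, the barrier in electronic energy above the minimum at the reactant end of the path in the gas phase comes to 48.3 kcal/mol at B3LYP-D3(BJ)/def2-SVP, 48.5 kcal/mol at B3LYP/def2-SVP and 54.0 kcal/mol at M06-2X/def2-TZVP.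

What does the step cost between its two ends? The geometry's own level gives a reaction energy of 38.3 kcal/mol in electronic energy between the minima at the two ends of the path at B3LYP-D3(BJ)/def2-SVP in the gas phase. With the dispersion term left out, the calculation gives a reaction energy of 37.9 kcal/mol in electronic energy between the minima at the two ends of the path at B3LYP/def2-SVP//B3LYP-D3(BJ)/def2-SVP in the gas phase. The third level gives a reaction energy of 44.1 kcal/mol in electronic energy between the minima at the two ends of the path at M06-2X/def2-TZVP//B3LYP-D3(BJ)/def2-SVP in the gas phase.

What is the share of the dispersion term in the barrier? The calculation finds that at B3LYP-D3(BJ)/def2-SVP, in electronic energy, the D3(BJ) dispersion term moves the barrier, counted from the minimum at the reactant end of the path, by 0.1 kcal/mol, which counts as about the same.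

And what is the shift on going to the third level? Here the calculation finds that in electronic energy in the gas phase, the change from B3LYP-D3(BJ)/def2-SVP to M06-2X/def2-TZVP//B3LYP-D3(BJ)/def2-SVP raises the barrier, counted from the minimum at the reactant end of the path, by 5.7 kcal/mol.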